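How high is the barrier when this sulfur compound adds across the triple bond, and how far does the figure differ from one setting to another?

Let us begin with the ring of atoms in which the bonds change, and for that we need the reaction as drawn: `C[C:7](C)=[S+:2][O-:9].C[C:6]#[C:5]c1cc(F)cc(F)c1>>C[C:7]1(C)[S:2][O:9][C:6](C)=[C:5]1c1cc(F)cc(F)c1`. At the saddle point the reacting atoms form a ring of five: C7, S2 and O9 from one partner, C5 and C6 from the other.

Take the left-hand molecule. C7 carries two methyl groups and a double bond to S2. S2 bears a formal positive charge, and O9, attached to S2, bears a formal negative charge. The three atoms make a chain with a carbon at one end and an oxygen at the other.

Now the right-hand molecule. C5 and C6 are joined by a triple bond. C6 carries a methyl group, and C5 carries a phenyl ring with a fluorine on each of its two meta positions. The triple bond offers two carbons, and the chain offers two ends.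

Read the product to see how they pair up. C7 is bonded to C5, the carbon with the phenyl ring, and O9 is bonded to C6, the carbon with the methyl group. Two bonds form in this step, and the chain and the triple bond become one ring. As drawn, that ring holds five atoms: three carbons, one sulfur and one oxygen. C7 now has four single bonds, to its two methyl groups, to S2 and to C5, and the formal charges on S2 and O9 are gone.

That is the whole change, and the height of the barrier is the next question.

Energies are electronic, at B3LYP-D3(BJ)/def2-SVP; the barrier is counted from the complex of the two partners; each number in a solvent rests on single points at the gas-phase geometries and is set against the gas phase; 0.5 kcal/mol or less counts as about the same. For the step from the two partners to the ring, the calculation finds a barrier of 23.2 kcal/mol in the gas phase. In the conductor-like model acetonitrile raises the barrier by 1.6 kcal/mol and toluene raises it by 0.8 kcal/mol. In SMD acetonitrile raises the barrier by 1.3 kcal/mol and toluene raises it by 0.6 kcal/mol. For each solvent the two continuum models, the conductor-like one and SMD, give barriers within 0.5 kcal/mol of each other. The charges are IAO charges. The labelled atoms are C7, the carbon with the two methyl groups, S2 and O9 of the sulfur-oxygen unit, and C5 and C6 of the triple bond; at them C7-C5 and O9-C6 are new bonds, C7-S2 drops to a single bond, C5-C6 is triple in the reactant and double in the product, and S2-O9 is drawn single on both sides. At the transition state the labelled atoms bear 0.31 e less charge, signs aside, than at the reactant end of the path. In every 100 steps computed alike whose labelled atoms bear over 0.10 e less charge, signs aside, at the transition state, acetonitrile in the conductor-like model lowers the barrier in 31, raises it in 31 and leaves it about the same in 38: this step belongs to the 31 with the higher barrier; in SMD acetonitrile raises this step's barrier. The def2-SVP basis is too small for the bonds of oxidised sulfur. On the same geometries the more reliable ωB97M-V/def2-TZVP gives this step a gas-phase barrier of 30.4 kcal/mol.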